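At the reactant end of the path, before any bond has started to change, stands the aryl imidate `CCc1ccccc1O/C(C)=N/C`. The step as drawn, with its reacting atoms labelled, is `CCc1cccc[c:2]1[O:1]/[C:4](C)=[N:6]/C>>CCc1cccc[c:2]1[N:6](C)[C:4](C)=[O:1]`. The step drawn here, read from left to right, is a Chapman rearrangement.

A discussion of this case can begin with the reactant, atom by atom. O1 is a bridging oxygen with two neighbours, the ring carbon C2 and the imidate carbon C4. C4 bears O1 and a methyl group and is joined to N6 by a double bond. N6 has two neighbours, C4 and its own methyl group, and carries no hydrogen. C2 belongs to a benzene ring. One ring neighbour of C2 bears an ethyl group, which places that group ortho to the oxygen, and the other ring neighbour bears a hydrogen.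

The product end of the path is the tertiary amide `CCc1cccc[c:2]1[N:6](C)[C:4](C)=[O:1]`. Here N6 has three carbon neighbours: the ring carbon C2, the carbonyl carbon C4 and its methyl group. O1 is a carbonyl oxygen and is bonded to C4 alone.

Comparing the two structures gives the changes in bonding. One bond forms and one breaks: C2-N6 forms and C2-O1 breaks. Between the same atoms, O1-C4 rises to a double bond and C4-N6 drops to a single bond. The benzene ring therefore exchanges an oxygen substituent at C2 for a nitrogen substituent, and the ethyl group stays on the neighbouring ring carbon, now ortho to N6. The methyl group on C4 and the methyl group on N6 each stay on their atoms. Reactant and product are isomers, neutral as drawn, and no atom enters or leaves. These four bonds are the whole of the change between the drawn ends, which fix the connectivity at each end of the path. The position of the saddle point between them belongs to the calculation.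

Energies are electronic, at B3LYP-D3(BJ)/def2-SVP in the gas phase, counted from the minimum at the reactant end of the path; how far a bond has come means the share made of its change in Wiberg bond order between the path's two ends. 41.2 kcal/mol up to the saddle point, -18.0 kcal/mol from end to end of the path. The saddle point in numbers: C2-N6 1.87 Å (bond order 0.49) and C2-O1 1.76 Å (bond order 0.54). There the two forming and breaking bonds have come 47% of their way on the mean; in its class, 126 steps computed alike, the median is 46% and eight of ten lie between 45% and 47%: this step lies at the upper edge of that span, within a point of its end. Up to a reaction energy of -18.7 kcal/mol, their median, these steps make up the more downhill half, with saddle points at a median of 46%; the other half at 46%: within a point of each other: in this class the two halves do not part; this step is of the less downhill half. Three classes computed alike, in the order of their median reaction energies, each with that median and with the median of how far the bonds have come at its saddle points: a transfer of two hydrogens from a dihydroarene to an alkene, drawn as one step, 33 steps: -39.0 kcal/mol, 40%; this step's class, 126 steps: -18.7 kcal/mol, 46%; a 1,3-dipolar cycloaddition of a diazo compound to a nitrile, 53 steps: -10.0 kcal/mol, 33%. A next step of this step's class has one point to allow for around the class's median: eight of ten or more of its steps keep within that.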